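In the diene `[CH2:5]=[C:8]1CCC[C:2]1=[CH2:1]`, the methylene ends C5 and C1 sit on C8 and C2, two neighbouring carbons of a five-membered ring whose other three members are methylene groups. In `C[C:9](=[S:4])c1ncco1`, C9 carries a methyl group and an oxazole ring, attached through the ring carbon that stands between nitrogen and oxygen, and C9 is double-bonded to S4, which has no other substituent.

The step as drawn is `C1C[C:8](=[CH2:5])[C:2](=[CH2:1])C1.C[C:9](c1ncco1)=[S:4]>>C[C@:9]1(c2ncco2)[CH2:5][C:8]2=[C:2](CCC2)[CH2:1][S:4]1`.

As drawn, from left to right, this step is a hetero-Diels-Alder reaction of a diene with a thiocarbonyl compound.

Which bonds are new on the product side? C5-C9 forms, joining one methylene end of the diene to the thiocarbonyl carbon. C1-S4 forms, joining the other methylene end to sulfur. These two bonds close a new ring whose six members, in order, are S4, C9, C5, C8, C2 and C1.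

What becomes of the double bonds of the two reactants? C5-C8 drops to a single bond, C2-C1 drops to a single bond, and C9-S4 drops to a single bond. C8-C2, drawn single in the diene, rises to a double bond.

What does the product look like at these atoms? It is `C[C@:9]1(c2ncco2)[CH2:5][C:8]2=[C:2](CCC2)[CH2:1][S:4]1`, a bicyclic molecule in which the sulfur ring and the five-membered ring share C8 and C2. C5 and C1 are now ring methylene groups, one on each end of that shared double bond. C9 bears four different groups, namely the methyl group, the oxazole ring, C5 and S4, and it is drawn with one configuration.

The comparison is of electronic energies in the gas phase; by reaction energy is meant the difference between the separate, relaxed molecules of the two sides; both levels are run on one set of geometries, from B3LYP-D3(BJ)/def2-SVP.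

The reaction energy of this step is -41.7 kcal/mol at M06-2X/def2-TZVP, -44.5 kcal/mol at ωB97M-V/def2-TZVP, a shift of -2.8 kcal/mol.

Over 160 counted steps of this class, the median shift is -2.8 kcal/mol and eight of ten fall between -4.3 kcal/mol and -1.4 kcal/mol; among those counted, this step lies inside that span.

With a further step of this class in hand, the class's rule gives that step's reaction energy at ωB97M-V/def2-TZVP as the one at M06-2X/def2-TZVP less 2.8 kcal/mol, usually to within 1.5 kcal/mol (how far that span reaches from its median); that margin is on the change of level alone; 1.5 kcal/mol of margin on a median of 2.8 kcal/mol is more than half: what carries to a further step is the direction of the shift more than its size.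

On this step -41.7 kcal/mol less 2.8 kcal/mol gives -44.5 kcal/mol, which is the value computed at ωB97M-V/def2-TZVP to the tenth; without the median shift the two values lie 2.8 kcal/mol apart.

How often such an estimate holds was counted on some computed cases of the class; for further cases it may hold less often.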